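The reactant `C[CH:2]([C:1](=O)O)[N:8](C)[NH2:3]` is a hydrazino acid. C2 carries a methyl group, the carboxyl carbon C1 and the nitrogen N8. N8 bears a methyl group of its own and the terminal nitrogen N3, which holds two hydrogens, one of them H3. The labelled reaction is `C[N:8]([NH2:3])[CH:2](C)[C:1](=O)O>>[H]/[N:3]=[N+:8](/C)[CH-:2]C.O=[CH:1]O`. As drawn, C2-C1 breaks, N3-H3 breaks and C1-H3 forms, so the carboxyl group leaves with H3 as `O=[CH:1]O`. What remains is `[H]/[N:3]=[N+:8](/C)[CH-:2]C`, drawn with a positive formal charge on N8, a negative one on C2 and a double bond from N8 to N3. The reacting atoms H3, N3, N8, C2 and C1 form a ring of five atoms at the transition state.

From the structures alone a forecaster worked out what such a step should look like. The forecaster reasoned that a hydrogen crossing so small a ring would have a compressed geometry to pass. It thought that a hydrogen sitting on nitrogen would find a carbonyl carbon an unnatural place to land, and it expected the barrier to be high on both counts. The forecaster judged that a neutral reactant giving a product with separated formal charges would place the transition state late. Within the hydrogen transfer it expected N3-H3 to loosen before C1-H3 is made, since N3 could start to build double-bond character toward N8 as H3 departs. The forecaster reasoned that hydrogen shift and carbon-carbon cleavage are coupled through the same ring, so that the path should run in one stage.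

Two conventions are needed for the walk along the path. For the energies, energies are given in electronic energy at B3LYP-D3(BJ)/def2-SVP in the gas phase, unless something else is named, and a barrier is counted from the minimum at the reactant end of the path. For the bonds, bond orders are Wiberg bond orders in the IAO basis.

The place to look on the way up is the carbon-carbon bond and the position of H3 between its two partners: 25% into the stretch of the path in which the bonds change, the electronic energy at B3LYP-D3(BJ)/def2-SVP in the gas phase stands at 34.9 kcal/mol above the minimum at the reactant end of the path; C1-H3 is 1.91 Å long (bond order 0.07), C2-C1 is 1.96 Å long (0.67), N3-H3 is 1.04 Å long (0.85).

How many stages are there? The blind forecast that the path would run in one stage holds: the path has a single stage. At its top the calculation finds a 56.2 kcal/mol barrier in electronic energy above the minimum at the reactant end of the path at B3LYP-D3(BJ)/def2-SVP in the gas phase. A single-point energy on the same geometry yields a 62.1 kcal/mol barrier in electronic energy above the minimum at the reactant end of the path at ωB97M-V/def2-TZVP//B3LYP-D3(BJ)/def2-SVP in the gas phase. On the height, the blind forecast of 50.0 kcal/mol for the barrier in electronic energy above the minimum at the reactant end of the path at B3LYP-D3(BJ)/def2-SVP in the gas phase was 6.2 kcal/mol too low.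

Where does this top lie in the stretch of bond changes? The transition state lies at 52% of the stretch of the path in which the bonds change. There, C1-H3, C2-C1 and N3-H3 are about equally far along at the transition state. As to the position, the blind forecast that the transition state would be late does not hold: judged by how far the bond changes have come, the transition state is central.

The next question is the sequence within the hydrogen transfer. C1-H3 reaches half of its change at 50% of the stretch of the path in which the bonds change, and N3-H3 reaches half of its change at 51% of that stretch. For the carbon-carbon bond, C2-C1 reaches half of its change at 46% of that stretch. Regarding the two bonds to H3, the blind forecast that N3-H3 would change before C1-H3 along the path does not hold: along the path C1-H3 and N3-H3 change together.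

Beyond the top, the thing to watch is where H3 has settled and what is left between C2 and C1: 76% into the stretch of the path in which the bonds change, the electronic energy at B3LYP-D3(BJ)/def2-SVP in the gas phase stands at 47.0 kcal/mol above the minimum at the reactant end of the path; C1-H3 is 1.12 Å long (bond order 0.79), C2-C1 is 2.28 Å long (0.18), N3-H3 is 1.73 Å long (0.12).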